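Note to self, groups first, all as drawn: `COC(=O)[C:1](/[CH:7]=[N:4]/c1cccc(OC)c1)=[N+:9]=[N-:5]>>COC(=O)[c:1]1[cH:7][n:4](-c2cccc(OC)c2)[n:5][n:9]1` carries a methyl ester on C1 and a meta-methoxyphenyl group on N4. As drawn, from left to right, this step is a ring closure of an alpha-diazoimine to a 1,2,3-triazole.

Left side, the open-chain molecule. C1 has three partners: the ester carbon, C7 and the diazo unit. In that unit N9 is the central nitrogen, with a formal plus charge, and N5 is the terminal nitrogen, with a formal minus charge. C7 carries one hydrogen and is double-bonded to N4, the imine nitrogen, and a single bond joins C7 to C1. The imine nitrogen and the terminal nitrogen are therefore both within reach of a ring count: going from one to the other along the chain passes over C7, C1 and N9.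

Right side, the cyclic molecule. It has a five-membered ring of two carbons and three nitrogens, with no formal charge anywhere. Going round it: C1, C7, N4, N5, N9, back to C1.

One bond is new: N4-N5 forms and closes the ring, and no bond is gone. Written with localised bonds, N4-C7 and C1-N9 each drop to a single bond and C7-C1 rises to a double bond. N4 now has three partners: C7, N5 and the aryl group. N5, a chain end on the left, has two ring neighbours on the right, N4 and N9.

Only the level of the energy changes: the geometries are those of B3LYP-D3(BJ)/def2-SVP; each reaction energy is taken between the reactant and the product, each at its lowest located minimum; the energies are electronic, in the gas phase. For this step the calculation gives a reaction energy of -16.7 kcal/mol at M06-2X/def2-TZVP and of -19.2 kcal/mol at ωB97M-V/def2-TZVP: a shift of -2.5 kcal/mol. For this class (92 counted steps), shifts run from -2.9 kcal/mol to -1.8 kcal/mol in eight cases of ten, with a median of -2.4 kcal/mol; this step is among those counted and lies inside that span. As to a further step of the class, the reaction energy at ωB97M-V/def2-TZVP is estimated as the one at M06-2X/def2-TZVP less 2.4 kcal/mol; the margin is 0.6 kcal/mol (how far the span above reaches from its median); the margin tells how well the one level can stand in for the other in this class, not how accurate either is. This step by the rule: -16.7 kcal/mol less 2.4 kcal/mol comes to -19.1 kcal/mol, where ωB97M-V/def2-TZVP gives -19.2 kcal/mol, a gap of 0.1 kcal/mol, inside the margin.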